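`Fc1c(F)c(F)c([N+:9]([CH-:1][CH:6]=[CH2:3])=[CH2:4])c(F)c1F`

Start with what you can read off the drawing at the reacting atoms. What sits on the nitrogen, N9? It bears a formal positive charge and a pentafluorophenyl group, whose ring carries fluorine at all five free positions, including both positions flanking the carbon bonded to N9. A double bond joins N9 to C4, a methylene end. And what sits on C1, the other carbon on N9? It has one hydrogen and a formal negative charge, and it bears a vinyl group in which C6 is the inner carbon and C3 is another methylene end.

Here is the step as drawn: `Fc1c(F)c(F)c([N+:9]([CH-:1][CH:6]=[CH2:3])=[CH2:4])c(F)c1F>>Fc1c(F)c(F)c([N:9]2[CH:1]=[CH:6][CH2:3][CH2:4]2)c(F)c1F`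

As drawn, from left to right, this step is a 1,5-electrocyclisation of a C-vinyl azomethine ylide.

What do you have on each side? The left side holds one open-chain molecule, `[CH2:3]=[CH:6][CH-:1][N+:9](=[CH2:4])c1c(F)c(F)c(F)c(F)c1F`, with the charges you have just seen. The right side holds one neutral molecule, `Fc1c(F)c(F)c([N:9]2[CH:1]=[CH:6][CH2:3][CH2:4]2)c(F)c1F`, with a five-membered ring made up of N9, C1, C6, C3 and C4.

Which bond is new? C4-C3 forms, joining the carbon on nitrogen to the terminal carbon of the vinyl group, and this new bond closes the ring. Which bond is gone? As drawn, no bond breaks. What happens to the drawn bond orders? N9-C4 drops to a single bond, and C6-C3 drops to a single bond. C1-C6 rises to a double bond, and on the right side that double bond stands directly on N9, at C1.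

A reaction energy here is the product side's energy less the reactant side's, taken between the reactant and the product, each at its lowest located minimum; the class is one in which one molecule becomes another; a single level serves throughout, B3LYP-D3(BJ)/def2-SVP in the gas phase, for geometries and harmonic frequencies too; each species counts as an ideal gas at 1 atm, 298.15 K.

A correction of +3.2 kcal/mol leads from this step's reaction energy of -45.3 kcal/mol in electronic energy to -42.1 kcal/mol in free energy.

+1.6 kcal/mol is the entropy term by itself: with the count of molecules unchanged, translation carries over and rotation nearly so; the remaining +1.6 kcal/mol of the correction comes from zero-point energy and thermal enthalpy.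

Over 14,077 computed steps of every class in which one molecule becomes another (up to 26 non-hydrogen atoms), the correction has a median of 0.0 kcal/mol, and four in five lie between -1.7 kcal/mol and +2.8 kcal/mol; so a step of no known class is estimated by its electronic reaction energy unchanged, with 2.8 kcal/mol as the margin.

Narrowed to this class (124 counted steps) the median correction is +2.7 kcal/mol and four in five fall between +2.1 kcal/mol and +3.2 kcal/mol; the step told here stands at the upper end of that range.

On a further step of the class the estimate of the reaction energy in free energy is its electronic reaction energy plus 2.7 kcal/mol, give or take 0.6 kcal/mol, that range's farthest reach from its median; a margin here is on the correction alone, not on the reaction energy's own accuracy.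

On this step the coarser rule adds nothing: -45.3 kcal/mol against -42.1 kcal/mol computed, 3.2 kcal/mol apart, outside the coarser rule's margin of 2.8 kcal/mol.

With the class known, -45.3 kcal/mol plus 2.7 kcal/mol comes to -42.6 kcal/mol, which leaves 0.5 kcal/mol to the computed -42.1 kcal/mol, inside the class's margin of 0.6 kcal/mol; of the two the class's rule lands nearer.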